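In the reactant `C[C:6](=[O:8])[CH2:1][B:4](OC(C)=O)OC(C)=O`, boron B4 carries two acetoxy groups, and its third substituent is the methylene carbon C1, which also bears two hydrogens. Next to C1 stands the carbonyl carbon C6, which carries a methyl group and the doubly bonded oxygen O8. The product as drawn is `C=C(C)OB(OC(C)=O)OC(C)=O`, and the whole step with its labelled atoms is `CC(=O)O[B:4](OC(C)=O)[CH2:1][C:6](C)=[O:8]>>CC(=O)O[B:4](OC(C)=O)[O:8][C:6](C)=[CH2:1]`. As drawn, from left to right, this step is a 1,3-shift of boron from carbon to oxygen in an alpha-boryl ketone.

The reacting atoms form an open chain in the reactant: B4, C1, C6 and O8, each bonded to the next. B4 and O8 stand at the two ends of this chain and share no bond as drawn. Each acetoxy group is attached to B4 through its singly bonded oxygen, and its own carbonyl group lies outside the list of changing bonds, as does the methyl group on C6. Neither side of the arrow shows a formal charge, and boron has three substituents on both sides. The atoms of the acetoxy groups carry no reacting labels, so the changes are confined to the four labelled atoms of the chain. B4-C1 breaks and B4-O8 forms, so O8 now bridges C6 and B4, and B4 bears three oxygen atoms. C1-C6 rises to a double bond, and C6-O8 drops to a single bond. C1 is now a terminal methylene end with C6 as its only neighbour other than its two hydrogens, and C6 bears the methyl group, C1 and O8.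

Counted from the reactant at its lowest located minimum; in this class one molecule passes through the saddle point; all at B3LYP-D3(BJ)/def2-SVP in the gas phase, the geometries and harmonic frequencies too. The energy that vibrations keep at absolute zero, the zero-point energy, differs between starting point and saddle point: that difference is added. In electronic energy 15.4 kcal/mol, with zero-point energy 14.3 kcal/mol: this reaction's correction comes to -1.1 kcal/mol. Four in five of 59 counted reactions of the class show a correction from -2.0 kcal/mol to -0.1 kcal/mol, median -0.8 kcal/mol. What to try on a further reaction of the class: take off 0.8 kcal/mol, allow a margin of 1.2 kcal/mol; at least four cases in five stayed inside that. 15.4 kcal/mol less 0.8 kcal/mol leaves 14.6 kcal/mol; computed: 14.3 kcal/mol; the gap, 0.3 kcal/mol, lies inside the margin.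

How often such an estimate holds was counted on some computed cases of the class; for further cases it may hold less often.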